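Start with the drawing, and look at which groups sit on or next to the reacting atoms: `CC(C)(C)O[C:9]1=[CH:5][CH2:8][N:2]=[N:1][C@H:6]1C>>CC(C)(C)O/[C:9](=[CH:6]\C)[CH:5]=[CH2:8].[N:1]#[N:2]`. The step drawn here, read from left to right, is a retro-Diels-Alder loss of dinitrogen from a 3,6-dihydropyridazine to a diene.

Read the left side with me. What is the reactant? It is a six-membered ring of four carbons and two nitrogens: walk round it from C9 to C5, C8, N2, N1 and C6, and the bond from C6 to C9 closes the ring. The ring holds two double bonds, one between C9 and C5 and one between N1 and N2.

Which atoms carry something beyond the ring? C6 carries a methyl group and one hydrogen, and it is drawn as a stereocentre. It is bonded to N1 on one side and to C9 on the other. C9 carries a tert-butoxy group through its oxygen. C5 bears one hydrogen and no group. C8 is a plain methylene, bonded to N2.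

Which bonds change? Two bonds break: C6-N1 breaks, and C8-N2 breaks. These are the two bonds that tie the nitrogens to carbon. No bond forms between atoms that were unbonded, and the other four changes are changes of order. C6-C9 rises to a double bond, and C5-C8 rises to a double bond. C9-C5 drops to a single bond. N2-N1 rises to a triple bond.

What do you have on the right? N1 and N2 leave as dinitrogen, `N#N`. The ring is gone, and the open chain is the diene `[CH2:8]=[CH:5]/[C:9](=[CH:6]/C)OC(C)(C)C`, with its new double bonds running out to C6, which now bears its methyl group as an alkene carbon, and to C8, now a terminal methylene. The tert-butoxy group stays on C9. One molecule gives two, with nothing added.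

In this class one molecule passes through the saddle point; level, geometries and harmonic frequencies: B3LYP-D3(BJ)/def2-SVP; an ideal gas, 298.15 K, 1 atm; barriers count from the reactant at its lowest located minimum. Added here are the changes in zero-point energy and thermal enthalpy and the entropy term, which is minus the temperature times the change in entropy. A correction of -2.2 kcal/mol leads from 9.9 kcal/mol in electronic energy to 7.7 kcal/mol in free energy. The entropy term alone comes to -0.5 kcal/mol: a single molecule keeps its translation and nearly all its rotation on the way to the saddle point. Four in five of 337 counted reactions of the class show a correction from -2.3 kcal/mol to -1.3 kcal/mol, median -1.9 kcal/mol; here it lies inside that range. Among these reactions a correction of -1.9 kcal/mol brought the electronic barrier to the one in free energy, within a margin of 0.6 kcal/mol, in at least four cases in five. Here: 9.9 kcal/mol less 1.9 kcal/mol leaves 8.0 kcal/mol, against 7.7 kcal/mol computed: 0.3 kcal/mol apart, inside the margin.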